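`C[S@:6](=[O:3])[CH2:9]/[CH:4]=[CH:8]/C(F)F`

On the sulfur atom S6 of the reactant stand a methyl group and the oxygen atom O3, and the third neighbour of this sulfur is the methylene carbon C9. C9 is bonded to C4, a carbon that bears one hydrogen, and C4 is joined by a double bond to C8. C8 bears one hydrogen and a difluoromethyl group, so the two fluorine atoms sit on the carbon next to C8 and on none of the reacting atoms. Apart from hydrogen, the methyl group on S6 and the difluoromethyl group on C8 are the only substituents that the reacting atoms carry beyond one another. S6 is drawn as a stereocentre in the reactant. The reaction as drawn is `C[S@:6](=[O:3])[CH2:9]/[CH:4]=[CH:8]/C(F)F>>C[S:6][O:3][C@H:8](C(F)F)[CH:4]=[CH2:9]`. The step drawn here, read from left to right, is a [2,3]-sigmatropic rearrangement of an allylic sulfoxide or selenoxide (the Mislow-Evans type).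

One molecule goes in and one molecule comes out, with the same atoms connected in a new way. The reacting atoms are S6, O3, C8, C4 and C9. The new bond C8-O3 forms, and it joins the oxygen of the sulfoxide to the carbon that bears the difluoromethyl group. The bond C9-S6 breaks, which frees the methylene carbon from sulfur. S6-O3, drawn as a double bond in the reactant, drops to a single bond. C8-C4 drops to a single bond, and C4-C9 rises to a double bond, so the carbon-carbon double bond now stands between C4 and C9. In the product, S6 keeps its methyl group and has O3 as its other neighbour, and O3 links S6 to C8. C8 carries its hydrogen, its difluoromethyl group and C4, and C9 has become the methylene end of a terminal alkene. C8 is drawn as a stereocentre in the product, and S6 is drawn as none. At the saddle point the reacting atoms form a ring of five atoms: S6, O3, C8, C4 and C9.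

Energies are electronic, at B3LYP-D3(BJ)/def2-SVP in the gas phase, counted from the minimum at the reactant end of the path; how far a bond has come means the share made of its change in Wiberg bond order between the path's two ends. 11.6 kcal/mol up to the saddle point, -8.9 kcal/mol from end to end of the path. The saddle point in numbers: C8-O3 2.05 Å (bond order 0.36) and C9-S6 2.50 Å (bond order 0.34). On the mean the two forming and breaking bonds have come 47% of their way at the saddle point; the 96 steps of its class computed alike show a median of 45%, eight of ten between 39% and 49%: this step lies inside that span. Up to a reaction energy of -10.2 kcal/mol, their median, these steps make up the more downhill half, with saddle points at a median of 43%; the other half at 47%: in this class the bonds have come less far at the saddle points of the more downhill steps; this step is of the less downhill half. Three classes computed alike, in the order of their median reaction energies, each with that median and with the median of how far the bonds have come at its saddle points: 249 steps of the kind a 1,3-dipolar cycloaddition of a diazo compound to an alkyne: -44.3 kcal/mol, 26%; this step's own class, 96 steps: -10.2 kcal/mol, 45%; 221 steps of the kind a Diels-Alder reaction of an azine with an alkene: -6.9 kcal/mol, 42%. A next step of this step's class has 6 points to allow for around the class's median: eight of ten or more of its steps keep within that; less far the more downhill that next step is. A basis as small as def2-SVP describes oxidised sulfur poorly. With the geometries unchanged, a better level, ωB97M-V/def2-TZVP, gives this step a barrier of 24.7 kcal/mol and a reaction energy of +0.9 kcal/mol. At ωB97M-V/def2-TZVP the median reaction energy for this step's class would be about -1 kcal/mol in place of -10.2 kcal/mol. At ωB97M-V/def2-TZVP the median reaction energy for the Diels-Alder reaction of an azine with an alkene would be about -13 kcal/mol in place of -6.9 kcal/mol. In solution an allylic sulfoxide is as a rule more stable than its sulfenate, so that rearrangement usually runs slightly uphill.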